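In the ring of `C[C:2]1=[CH:4][CH2:5][CH:6]=[C:11](c2cccc(F)c2)[CH2:10]1`, the two saturated carbons are C5 and C10. C10 stands between C2, which carries the methyl group, and C11, which carries the fluorophenyl group; C5 stands between C4 and C6, each with one hydrogen. The reaction as drawn is `C[C:2]1=[CH:4][CH2:5][CH:6]=[C:11](c2cccc(F)c2)[CH2:10]1>>C[c:2]1[cH:4][cH:5][cH:6][c:11](-c2cccc(F)c2)[cH:10]1.[H][H]`. As drawn, from left to right, this step is a loss of dihydrogen from a cyclohexa-1,4-diene to an arene. The C5-H5 and C10-H10 bonds break, and the new bond H5-H10 forms.

The forecaster reasoned that the methyl and aryl groups would do little to the reacting atoms. It pictured one concerted motion with no radicals or ions. The forecaster reasoned that two carbon-hydrogen bonds, which it mistook for strong ones though both are doubly allylic and weak for their kind, would have to stretch far before the new bond and the arene paid back the cost. It expected the bending of both hydrogens toward each other to add to the barrier. For the reaction energy, the forecaster reasoned that the gain of the arene would offset two lost carbon-hydrogen bonds against one new bond almost exactly. It expected the aryl conjugation to keep the two sides close in energy, with the product side perhaps slightly above.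

The level is ωB97M-V/def2-TZVP//B3LYP-D3(BJ)/def2-SVP in the gas phase and the energies are given in electronic energy, unless something else is named; a barrier is counted from the reactant at its lowest located minimum. For the saddle point the calculation gives a barrier in electronic energy above the reactant at its lowest located minimum at ωB97M-V/def2-TZVP//B3LYP-D3(BJ)/def2-SVP in the gas phase that comes to 49.9 kcal/mol. The blind forecast of 43.0 kcal/mol for the barrier in electronic energy above the reactant at its lowest located minimum at ωB97M-V/def2-TZVP//B3LYP-D3(BJ)/def2-SVP in the gas phase was 6.9 kcal/mol too low.

With the zero-point term the step has a barrier in electronic energy with zero-point energy above the reactant at its lowest located minimum at ωB97M-V/def2-TZVP//B3LYP-D3(BJ)/def2-SVP in the gas phase that comes to 45.2 kcal/mol. Thermal terms lead to a barrier in enthalpy above the reactant at its lowest located minimum at ωB97M-V/def2-TZVP//B3LYP-D3(BJ)/def2-SVP in the gas phase that comes to 44.8 kcal/mol. Moving on to free energy, the saddle point stands at a barrier in free energy (harmonic, 1 atm) above the reactant at its lowest located minimum at ωB97M-V/def2-TZVP//B3LYP-D3(BJ)/def2-SVP in the gas phase that comes to 45.8 kcal/mol. The treatment of low modes after Grimme places each vibration's entropy between that of a harmonic oscillator and that of a free rotor, closer to the rotor the softer the vibration, while zero-point energy and enthalpy stay harmonic. With those low modes the step has a barrier in free energy (low modes after Grimme, 1 atm) above the reactant at its lowest located minimum at ωB97M-V/def2-TZVP//B3LYP-D3(BJ)/def2-SVP in the gas phase that comes to 45.7 kcal/mol. A change of standard state brings a barrier in free energy (harmonic, 1 M) above the reactant at its lowest located minimum at ωB97M-V/def2-TZVP//B3LYP-D3(BJ)/def2-SVP in the gas phase that comes to 45.8 kcal/mol. The same change with the low modes after Grimme brings a barrier in free energy (low modes after Grimme, 1 M) above the reactant at its lowest located minimum at ωB97M-V/def2-TZVP//B3LYP-D3(BJ)/def2-SVP in the gas phase that comes to 45.7 kcal/mol.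

The count can also start elsewhere. Back in electronic energy, the minimum at the reactant end of the path serves as the zero for a barrier in electronic energy above the minimum at the reactant end of the path at ωB97M-V/def2-TZVP//B3LYP-D3(BJ)/def2-SVP in the gas phase that comes to 50.0 kcal/mol.

Now the reaction energy. The step has a 0.7 kcal/mol reaction energy in electronic energy between the minima at the two ends of the path at ωB97M-V/def2-TZVP//B3LYP-D3(BJ)/def2-SVP in the gas phase. It also has a -1.5 kcal/mol reaction energy in electronic energy between the minima at the two ends of the path at B3LYP-D3(BJ)/def2-SVP in the gas phase. It further has a 2.0 kcal/mol reaction energy in electronic energy between the separate, relaxed molecules of the two sides at ωB97M-V/def2-TZVP//B3LYP-D3(BJ)/def2-SVP in the gas phase. The blind forecast of 1.0 kcal/mol for the reaction energy in electronic energy between the separate, relaxed molecules of the two sides at ωB97M-V/def2-TZVP//B3LYP-D3(BJ)/def2-SVP in the gas phase was 1.0 kcal/mol too low, which counts as a hit.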